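What does the step `[CH:9]#[N+:5][O-:3].c1coc([CH:7]=[S:8])n1>>c1coc([C@@H:7]2[O:3][N:5]=[CH:9][S:8]2)n1` do to its two molecules, bond by bond, and what does the calculation give for its two sides?

On the left, C9 of the nitrile oxide carries a single hydrogen and is triple-bonded to N5, which bears the formal positive charge, while O3 on N5 bears the formal negative charge. The partner is a thioaldehyde: C7 carries one hydrogen, is double-bonded to S8, and bears an oxazole ring, attached through the ring carbon that stands between the ring oxygen and the ring nitrogen.

As drawn, from left to right, this step is a 1,3-dipolar cycloaddition of a nitrile oxide to a thiocarbonyl group.

The product is one molecule, a five-membered ring of C7, O3, N5, C9 and S8, with the oxazole ring on C7. Two bonds form: C9-S8 joins the carbon end of the nitrile oxide to sulfur, and O3-C7 joins its oxygen end to the thioaldehyde carbon. No bond breaks as drawn. S8-C7 drops to a single bond. C9-N5, a triple bond on the left, stands as a double bond on the right. The formal charges on N5 and O3 are gone, and the product is drawn neutral at every atom. C7 is a stereocentre in the product, drawn as one configuration.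

Each reaction energy is the difference between the separate, relaxed molecules of the two sides: what the product side has, less what the reactant side has; geometries, harmonic frequencies and energies are all computed at B3LYP-D3(BJ)/def2-SVP in the gas phase; throughout this class two molecules become one. This step's reaction energy is -35.4 kcal/mol in electronic energy and -31.4 kcal/mol with zero-point energy: a correction of +4.0 kcal/mol. Zero-point energy is what vibrations hold even at absolute zero; where two molecules join, part of their translation and rotation turns into new vibrations, which add to the product side's zero-point energy. Over all 22,029 computed steps in which two molecules become one, whatever their class, none larger than 28 non-hydrogen atoms, the corrections centre on a median of +4.5 kcal/mol, with four in five between +3.4 kcal/mol and +5.6 kcal/mol; without a class to go by, the estimate is the electronic reaction energy plus 4.5 kcal/mol, give or take 1.1 kcal/mol. That margin comes from the classes counted, most of them cycloadditions, and holds less often outside them. Among 71 counted steps of this class the median correction is +3.1 kcal/mol; +2.5 kcal/mol to +4.1 kcal/mol holds four in five; this step's own correction lies inside that range. The class's rule gives a further step's reaction energy with zero-point energy as its electronic reaction energy plus 3.1 kcal/mol, give or take 1.0 kcal/mol (how far that range reaches from its median); what the margin covers is the correction's spread, not the error of a reaction energy. On this step, by the count of molecules alone, -35.4 kcal/mol plus 4.5 kcal/mol gives -30.9 kcal/mol, 0.5 kcal/mol from the computed -31.4 kcal/mol: inside the count's margin of 1.1 kcal/mol. Worked with the class's median, -35.4 kcal/mol plus 3.1 kcal/mol comes to -32.3 kcal/mol, 0.9 kcal/mol from the computed -31.4 kcal/mol, inside the class's margin of 1.0 kcal/mol; the nearer estimate is the coarser one. On the same geometries the more reliable ωB97M-V/def2-TZVP gives this step an electronic reaction energy of -44.5 kcal/mol.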